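Look at what sits on the reacting atoms of `Clc1cccc([C:8]#[N+:6][O-:1])c1.C/[CH:5]=[CH:7]/C=O>>C[C@H:5]1[O:1][N:6]=[C:8](c2cccc(Cl)c2)[C@@H:7]1C=O`. C8 carries a chlorophenyl ring, and N6 links it to O1. On the other molecule, C7 carries the aldehyde group and C5 carries a methyl group. Bonds C8-C7 and O1-C5 form and close a ring of five atoms.

As drawn, from left to right, this step is a 1,3-dipolar cycloaddition of a nitrile oxide to an alkene.

How hard should this bond formation be? The forecaster reasoned that the aldehyde group would pull density from C7 and leave C5 the electron-deficient end. It reasoned that O1 should be the nucleophilic end of the dipole. The forecaster expected the chlorophenyl group to stabilise the dipole by conjugation and to raise the barrier somewhat. The forecaster assumed that distortion should still cost energy.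

How much energy should the step release? The forecaster reasoned that two pi bonds would become two sigma bonds in a new ring. It expected the lost conjugation of the aldehyde group and the cost of the new ring to temper that release.

How high is the barrier, then? Barriers are counted from the separated molecules; unless something else is named they are given in electronic energy, in the gas phase, at ωB97M-V/def2-TZVP//B3LYP-D3(BJ)/def2-SVP. The calculation finds a barrier in electronic energy above the separated molecules at ωB97M-V/def2-TZVP//B3LYP-D3(BJ)/def2-SVP in the gas phase that comes to 10.4 kcal/mol. The blind forecast of 13.0 kcal/mol for the barrier in electronic energy above the separated molecules at ωB97M-V/def2-TZVP//B3LYP-D3(BJ)/def2-SVP in the gas phase was 2.6 kcal/mol too high.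

What do the other kinds of energy make of this saddle point? Zero-point energy comes in next, with a barrier in electronic energy with zero-point energy above the separated molecules at ωB97M-V/def2-TZVP//B3LYP-D3(BJ)/def2-SVP in the gas phase that comes to 11.4 kcal/mol. Enthalpy brings a barrier in enthalpy above the separated molecules at ωB97M-V/def2-TZVP//B3LYP-D3(BJ)/def2-SVP in the gas phase that comes to 10.9 kcal/mol. The next kind is free energy, with a barrier in free energy (harmonic, 1 atm) above the separated molecules at ωB97M-V/def2-TZVP//B3LYP-D3(BJ)/def2-SVP in the gas phase that comes to 24.7 kcal/mol.

The treatment of low modes after Grimme places the entropy of each vibration between that of a harmonic oscillator and that of a free rotor, closer to the rotor the softer the vibration, and it leaves zero-point energy and enthalpy harmonic. That treatment gives a barrier in free energy (low modes after Grimme, 1 atm) above the separated molecules at ωB97M-V/def2-TZVP//B3LYP-D3(BJ)/def2-SVP in the gas phase that comes to 25.2 kcal/mol.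

What does the standard state do? The harmonic treatment now gives a barrier in free energy (harmonic, 1 M) above the separated molecules at ωB97M-V/def2-TZVP//B3LYP-D3(BJ)/def2-SVP in the gas phase that comes to 22.8 kcal/mol. The treatment after Grimme gives a barrier in free energy (low modes after Grimme, 1 M) above the separated molecules at ωB97M-V/def2-TZVP//B3LYP-D3(BJ)/def2-SVP in the gas phase that comes to 23.3 kcal/mol. Going from electronic energy to free energy (low modes after Grimme, 1 M) at B3LYP-D3(BJ)/def2-SVP in the gas phase raises the barrier, counted from the separated molecules, by 12.9 kcal/mol.

Where does the step lead? The path ends with a reaction energy of -29.7 kcal/mol in electronic energy between the minima at the two ends of the path at B3LYP-D3(BJ)/def2-SVP in the gas phase. It also carries a reaction energy of -39.4 kcal/mol in electronic energy between the minima at the two ends of the path at ωB97M-V/def2-TZVP//B3LYP-D3(BJ)/def2-SVP in the gas phase. The two sides show a reaction energy of -46.5 kcal/mol in electronic energy between the separate, relaxed molecules of the two sides at ωB97M-V/def2-TZVP//B3LYP-D3(BJ)/def2-SVP in the gas phase. The blind forecast of -45.0 kcal/mol for the reaction energy in electronic energy between the separate, relaxed molecules of the two sides at ωB97M-V/def2-TZVP//B3LYP-D3(BJ)/def2-SVP in the gas phase was 1.5 kcal/mol too high, which counts as a hit.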